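`Br/[CH:6]=[CH:1]/[CH:8]=[CH2:7].COC(=O)[CH:3]=[CH2:5]`

Both reactions start from the diene `[CH2:7]=[CH:8]/[CH:1]=[CH:6]/Br`, which carries a bromine on its terminal carbon C6 and ends in a methylene group at C7. The partner in each case is a terminal alkene with a methylene end at C5 and a carbonyl group on C3. In one member that group is methoxycarbonyl, as in `[CH2:5]=[CH:3]C(=O)OC`; in the other it is methylcarbamoyl, as in `[CH2:5]=[CH:3]C(=O)NC`. The new bonds are C7-C5 and C6-C3. C8-C1 rises to a double bond, while C7-C8, C1-C6 and C5-C3 drop to single bonds. The product `COC(=O)[C@H]1CCC=C[C@@H]1Br` and its counterpart `CNC(=O)[C@H]1CCC=C[C@@H]1Br` each carry a six-membered ring. The varied group therefore sits directly on an atom that gains a bond. The calculation follows an exo approach in each member, with the carbonyl group s-cis to the C5-C3 double bond and the reacting atoms in a ring of six atoms.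

The forecaster reasoned that the nitrogen lone pair of the methylcarbamoyl group would conjugate strongly with its carbonyl and blunt the pull on the alkene. The oxygen of the methoxycarbonyl group was thought to donate into its carbonyl only weakly. The forecaster argued that the alkene would be left poorer in electrons with the methoxycarbonyl group. The orbital gap between diene and alkene should then be smaller for that member. The forecaster concluded that the methoxycarbonyl member would have the lower barrier, and it judged how wide the gap would be.

What follows is electronic energy at ωB97M-V/def2-TZVP on geometries from B3LYP-D3(BJ)/def2-SVP in the gas phase wherever nothing else is named, with each barrier counted from the separated molecules. On the ordering of the two members, the blind forecast that the methoxycarbonyl member would have the lower barrier does not hold: the barrier in electronic energy above the separated molecules at ωB97M-V/def2-TZVP//B3LYP-D3(BJ)/def2-SVP in the gas phase for the methoxycarbonyl member, 16.7 kcal/mol, is higher than that for the methylcarbamoyl member, 15.3 kcal/mol. The blind forecast of 1.5 kcal/mol for the gap by which the methoxycarbonyl member would lie below the other, both barriers taken in electronic energy above the separated molecules at ωB97M-V/def2-TZVP//B3LYP-D3(BJ)/def2-SVP in the gas phase, came out 2.9 kcal/mol too large. Going from one member to the other, the barrier in electronic energy above the separated molecules at ωB97M-V/def2-TZVP//B3LYP-D3(BJ)/def2-SVP in the gas phase of the methylcarbamoyl member lies 1.4 kcal/mol below that of the methoxycarbonyl member.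

The transition states come next. Bond orders are Wiberg bond orders in the IAO basis and charges are IAO charges, at B3LYP-D3(BJ)/def2-SVP. The varied group stands on C3. The bond to ask about is C6-C3, and then C7-C5. In the optimised structure, C7-C5 is further along than C6-C3 at the transition state of the methoxycarbonyl member. Set side by side, the two members are about the same in the share of its change in bond order that C7-C5 has made, the share of its change in bond order that C6-C3 has made, the charge on C7, the charge on C6, the charge on C5 and the charge on C3, all at the transition state. As for the position along the path, the transition state is early in both members. At the end of the step, the reaction energy in electronic energy between the separate, relaxed molecules of the two sides at ωB97M-V/def2-TZVP//B3LYP-D3(BJ)/def2-SVP in the gas phase for the methoxycarbonyl member, -48.5 kcal/mol, is higher than that for the methylcarbamoyl member, -49.8 kcal/mol. Taken at the level of the geometries, the barrier in electronic energy above the separated molecules at B3LYP-D3(BJ)/def2-SVP in the gas phase for the methylcarbamoyl member, 8.0 kcal/mol, is lower than that for the methoxycarbonyl member, 9.4 kcal/mol.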